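The two molecules `[CH2:1]=[C:7]([CH2:4][S:5][C:3]#[N:2])OCC` (the ethoxy member) and `[CH2:1]=[C:7](C=O)[CH2:4][S:5][C:3]#[N:2]` (the formyl member) share one skeleton. In each, a cyano group sits on the sulfur S5, S5 sits on the methylene carbon C4, and C4 is joined to C7, which bears the methylene end C1 through a double bond. The one change is the group on C7: an ethoxy group in one member and a formyl group in the other. The reaction, drawn for the ethoxy member, is `CCO[C:7](=[CH2:1])[CH2:4][S:5][C:3]#[N:2]>>CCO[C:7]([CH2:1][N:2]=[C:3]=[S:5])=[CH2:4]`. N2-C1 forms and S5-C4 breaks in the same step. C7-C1 drops to a single bond and C4-C7 rises to a double bond, while C3-S5 rises to a double bond and N2-C3 drops to a double bond. The varied group thus stands on an atom that keeps its three neighbours, next to C1, which gains a bond, and C4, which loses one. The reacting atoms C1, N2, C3, S5, C4 and C7 form a ring of six atoms at the transition state.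

The forecaster pictured a polar transition state with partial negative charge on sulfur and mistakenly centred the partial cationic character on C7, though an allyl cation carries its charge on the end carbons, here C1 and C4. From that mistaken premise it reasoned that the ethoxy group would donate electrons to C7 and support the transition state. The forecaster argued that the formyl group would pull electron density away from C7 and raise the barrier relative to the ethoxy case. The forecaster expected the ethoxy member to have the lower barrier and guessed a definite gap between the two.

Energies are given in electronic energy at ωB97M-V/def2-TZVP//B3LYP-D3(BJ)/def2-SVP in the gas phase, unless something else is named, and a barrier is counted from the reactant at its lowest located minimum. The blind forecast that the ethoxy member would have the lower barrier does not hold: the barrier in electronic energy above the reactant at its lowest located minimum at ωB97M-V/def2-TZVP//B3LYP-D3(BJ)/def2-SVP in the gas phase for the ethoxy member, 31.6 kcal/mol, is higher than that for the formyl member, 27.9 kcal/mol. Side by side, the barrier in electronic energy above the reactant at its lowest located minimum at ωB97M-V/def2-TZVP//B3LYP-D3(BJ)/def2-SVP in the gas phase of the ethoxy member lies 3.7 kcal/mol above that of the formyl member. The blind forecast of 3.0 kcal/mol for the gap by which the ethoxy member would lie below the other, both barriers taken in electronic energy above the reactant at its lowest located minimum at ωB97M-V/def2-TZVP//B3LYP-D3(BJ)/def2-SVP in the gas phase, came out 6.7 kcal/mol too large.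

Now the two transition states, one bond at a time. The varied group stands next to C4, and the bond at C4 is S5-C4, the one to ask about now. By bond order is meant the Wiberg bond order in the IAO basis, at B3LYP-D3(BJ)/def2-SVP. S5-C4 at the transition state of the ethoxy member, 2.64 Å, is longer than that bond at the transition state of the formyl member, 2.51 Å, and the share of its change in bond order that S5-C4 has made at the transition state of the ethoxy member, 69%, is larger than that at the transition state of the formyl member, 60%. The other end of the allylic unit carries the new bond N2-C1. At that end, N2-C1 at the transition state of the formyl member, 2.05 Å, is shorter than that bond at the transition state of the ethoxy member, 2.09 Å, and the share of its change in bond order that N2-C1 has made at the transition state of the formyl member, 36%, and that at the transition state of the ethoxy member, 35%, are about the same. Inside each member the two bonds can be set against each other. S5-C4 is further along than N2-C1 at the transition state of the ethoxy member, and S5-C4 is further along than N2-C1 at the transition state of the formyl member. Along the path as a whole, the transition state is central in both members. At the product end, the reaction energy in electronic energy between the reactant and the product, each at its lowest located minimum at ωB97M-V/def2-TZVP//B3LYP-D3(BJ)/def2-SVP in the gas phase for the formyl member, -1.9 kcal/mol, is higher than that for the ethoxy member, -5.1 kcal/mol. The barrier in electronic energy above the reactant at its lowest located minimum at B3LYP-D3(BJ)/def2-SVP in the gas phase for the ethoxy member, 22.6 kcal/mol, is higher than that for the formyl member, 20.1 kcal/mol.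

Does the S5-C4 distance at the transition state go along with the barrier here?

In this pair the lower barrier in electronic energy above the reactant at its lowest located minimum at ωB97M-V/def2-TZVP//B3LYP-D3(BJ)/def2-SVP in the gas phase goes with the shorter S5-C4 distance at the transition state.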